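Let us start with what the forecaster could see, and what was hidden from it. It could see the two drawn structures, the list of bonds that change, the method and the medium. It could see no energy, no length, no bond order. On the board we have the reactant `C=[C:9]=[C:6]=[N:8][C:5](=C)[CH2:4]N` and the product `C=[C:9]([C-:6]=[N+:8]=[C:5]=C)[CH2:4]N`.

We read the drawing together. C4 is a methylene carbon that carries the amino group. In the reactant it hangs on C5, and C5 also carries a terminal methylene group and the nitrogen N8. From N8 a cumulated chain runs through C6 and C9 to another terminal methylene. In the product C4 is bonded to C9. So C4-C5 breaks and C4-C9 forms. The reactant is drawn without formal charges. The product is drawn with a negative formal charge on C6 and a positive one on N8, and C5 now belongs to a cumulated chain that starts at C6.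

Now the reasoning made from the drawing alone. The forecaster pictured a saturated carbon that migrates across a cyclic array of C4, C5, N8, C6 and C9. The forecaster reasoned that the product with its separated formal charges should lie above the neutral reactant. It reasoned that the amino group would give those charges no help, since a saturated carbon stands between it and the unsaturated framework. From that the forecaster concluded that the transition state should be late. The forecaster expected the breaking bond to be longer at that point than the forming one. For the barrier, the forecaster argued that a saturated carbon bridging two centres with a single lobe would get little orbital help. It thought that the charge separation to be built up would add further cost.

We turn to the optimised geometry and take the bond to C9 to begin with. The saddle point shows C4-C9 at 2.13 Å at the transition state, and the same contact ends as C4-C9 at 1.52 Å at the product end of the path. The blind forecast of 2.05 Å for C4-C9 at the transition state is 0.08 Å shorter than the calculated value and counts as a hit.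

Next we look at the bond that C4 gives up. It starts out as C4-C5 at 1.52 Å at the reactant end of the path. In the calculation we find C4-C5 at 2.23 Å at the transition state. On this second distance, the forecast of 2.15 Å for C4-C5 is 0.08 Å shorter than the calculated value and counts as a hit.

How far have the bonds come in electronic terms? A word on definitions is needed here: the bond orders are of Wiberg's kind, in the IAO basis and the charges are IAO charges, at B3LYP-D3(BJ)/def2-SVP. For the new contact the analysis gives a bond order of 0.46 for C4-C9 at the transition state, and for the old one a bond order of 0.40 for C4-C5. The two neighbours in the chain respond as well, with a bond order of 1.43 for C6-C9 and a bond order of 1.37 for C5-N8. Expressed as progress, on average the two forming and breaking bonds stand at 53% of their change in bond order. We also note a synchronicity of 0.87 at the transition state, and the path runs in one stage. As for where the saddle point sits along the path, the blind forecast that the transition state would be late does not hold: the saddle point is central.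

What remains on the board is the energy, and we fix the convention for it: what follows is electronic energy at M06-2X/def2-TZVP on geometries from B3LYP-D3(BJ)/def2-SVP in the gas phase wherever nothing else is named, with each barrier counted from the minimum at the reactant end of the path. Between the two ends we have a reaction energy in electronic energy between the minima at the two ends of the path at M06-2X/def2-TZVP//B3LYP-D3(BJ)/def2-SVP in the gas phase that comes to 22.2 kcal/mol. The climb to the saddle point comes out as a barrier of 91.8 kcal/mol in electronic energy above the minimum at the reactant end of the path at M06-2X/def2-TZVP//B3LYP-D3(BJ)/def2-SVP in the gas phase. The blind forecast of 45.0 kcal/mol for the barrier in electronic energy above the minimum at the reactant end of the path at M06-2X/def2-TZVP//B3LYP-D3(BJ)/def2-SVP in the gas phase lies 46.8 kcal/mol under the calculated value.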